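`CCOC(=O)[C@H:7]1[CH:2]=[N:4][CH2:6]1`

C7-C6 has to break in `CCOC(=O)[C@H:7]1[CH:2]=[N:4][CH2:6]1>>CCOC(=O)/[CH:7]=[CH:2]\[N:4]=[CH2:6]`, and no new bond has to form. C7-C2 rises to a double bond, N4-C6 rises to a double bond, and C2-N4 drops to a single bond. The reactant is a four-membered ring and the product is an open chain. The ester group stands on C7.

As drawn, from left to right, this step is a four-electron ring opening of a 1-azetine.

How high is the saddle point between these two structures? And does one number describe it once the kind of energy, the level of theory or the medium is varied?

A height needs a convention. What follows is electronic energy at ωB97M-V/def2-TZVP on geometries from B3LYP-D3(BJ)/def2-SVP in the gas phase wherever nothing else is named, with each barrier counted from the reactant at its lowest located minimum. The calculation gives the step a barrier of 35.9 kcal/mol in electronic energy above the reactant at its lowest located minimum at ωB97M-V/def2-TZVP//B3LYP-D3(BJ)/def2-SVP in the gas phase.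

What becomes of that height as the vibrations of the molecule enter? The next rung on the ladder carries a barrier of 34.4 kcal/mol in electronic energy with zero-point energy above the reactant at its lowest located minimum at ωB97M-V/def2-TZVP//B3LYP-D3(BJ)/def2-SVP in the gas phase. Then comes a barrier of 34.3 kcal/mol in enthalpy above the reactant at its lowest located minimum at ωB97M-V/def2-TZVP//B3LYP-D3(BJ)/def2-SVP in the gas phase. The step after that reaches a barrier of 35.2 kcal/mol in free energy (harmonic, 1 atm) above the reactant at its lowest located minimum at ωB97M-V/def2-TZVP//B3LYP-D3(BJ)/def2-SVP in the gas phase. With the low modes treated apart, the saddle point has a barrier of 34.8 kcal/mol in free energy (low modes after Grimme, 1 atm) above the reactant at its lowest located minimum at ωB97M-V/def2-TZVP//B3LYP-D3(BJ)/def2-SVP in the gas phase.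

What does the reference state do? A standard state names the pressure of a gas or the concentration of a dissolved species at which every free energy is counted. On the new reference, the harmonic treatment shows a barrier of 35.2 kcal/mol in free energy (harmonic, 1 M) above the reactant at its lowest located minimum at ωB97M-V/def2-TZVP//B3LYP-D3(BJ)/def2-SVP in the gas phase. The treatment with low modes shows a barrier of 34.8 kcal/mol in free energy (low modes after Grimme, 1 M) above the reactant at its lowest located minimum at ωB97M-V/def2-TZVP//B3LYP-D3(BJ)/def2-SVP in the gas phase.

What do other functionals and basis sets make of the very same geometries? With the saddle point and the minima on both sides kept as optimised at B3LYP-D3(BJ)/def2-SVP, the barrier in electronic energy above the reactant at its lowest located minimum in the gas phase comes to 31.6 kcal/mol at B3LYP-D3(BJ)/def2-SVP, 36.3 kcal/mol at M06-2X/6-31G(d), 35.4 kcal/mol at M06-2X/def2-TZVP, 37.7 kcal/mol at ωB97X-D/def2-SVP and 35.9 kcal/mol at ωB97M-V/def2-TZVP.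

How does each of these stand against the level that produced the geometries? Taking them in turn, set against B3LYP-D3(BJ)/def2-SVP, M06-2X/6-31G(d)//B3LYP-D3(BJ)/def2-SVP raises the barrier, counted from the reactant at its lowest located minimum, by 4.7 kcal/mol, both in electronic energy in the gas phase. Next, set against B3LYP-D3(BJ)/def2-SVP, M06-2X/def2-TZVP//B3LYP-D3(BJ)/def2-SVP raises the barrier, counted from the reactant at its lowest located minimum, by 3.8 kcal/mol, both in electronic energy in the gas phase. Then, set against B3LYP-D3(BJ)/def2-SVP, ωB97X-D/def2-SVP//B3LYP-D3(BJ)/def2-SVP raises the barrier, counted from the reactant at its lowest located minimum, by 6.0 kcal/mol, both in electronic energy in the gas phase.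

Does a surrounding continuum move the saddle point? Two solvents were tried, each with two models. For the first solvent, going from the gas phase to a conductor-like polarizable continuum model of acetonitrile at B3LYP-D3(BJ)/def2-SVP, in electronic energy, moves the barrier, counted from the reactant at its lowest located minimum, by 0.5 kcal/mol, which counts as about the same. With its other model, going from the gas phase to the SMD (solvation model based on density) continuum model of acetonitrile at B3LYP-D3(BJ)/def2-SVP, in electronic energy, moves the barrier, counted from the reactant at its lowest located minimum, by 0.5 kcal/mol, which counts as about the same. For the second solvent, going from the gas phase to a conductor-like polarizable continuum model of toluene at B3LYP-D3(BJ)/def2-SVP, in electronic energy, moves the barrier, counted from the reactant at its lowest located minimum, by 0.3 kcal/mol, which counts as about the same. With its other model, going from the gas phase to the SMD (solvation model based on density) continuum model of toluene at B3LYP-D3(BJ)/def2-SVP, in electronic energy, moves the barrier, counted from the reactant at its lowest located minimum, by 0.5 kcal/mol, which counts as about the same.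

Where does the step lead, once the ring has opened to the chain?

The step has a reaction energy of -3.0 kcal/mol in electronic energy between the minima at the two ends of the path at ωB97M-V/def2-TZVP//B3LYP-D3(BJ)/def2-SVP in the gas phase. It also has a reaction energy of -8.8 kcal/mol in electronic energy between the minima at the two ends of the path at B3LYP-D3(BJ)/def2-SVP in the gas phase.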